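Notes on one azide, one alkene and two ways to join them. Start with the drawings. The azide is `Clc1ccc([N:3]=[N+:2]=[N-:7])cc1`: the para-chlorophenyl ring sits on N3, N2 stands in the middle of the nitrogen chain, and N7 is the free end. The alkene is `C/[CH:6]=[CH:8]\CC#N`, drawn cis. C6 carries a methyl group and C8 carries a cyanomethyl group, with a methylene between C8 and the cyano group.

The fork is a matter of which nitrogen meets which carbon. Path 1 is `Clc1ccc([N:3]=[N+:2]=[N-:7])cc1.C/[CH:6]=[CH:8]\CC#N>>C[C@H:6]1[N:3](c2ccc(Cl)cc2)[N:2]=[N:7][C@H:8]1CC#N`: N3-C6 forms and N7-C8 forms. Path 2 is `Clc1ccc([N:3]=[N+:2]=[N-:7])cc1.C/[CH:6]=[CH:8]\CC#N>>C[C@H:6]1[N:7]=[N:2][N:3](c2ccc(Cl)cc2)[C@H:8]1CC#N`: N3-C8 forms and N7-C6 forms. Two bonds form on each path, and each product is a five-membered ring of N3, N2, N7, C6 and C8. On both paths the carbon-carbon double bond drops to a single bond, and N3-N2 drops to a single bond. The drawn products differ in one thing: in path 1 the aryl-bearing N3 is bonded to the methyl-bearing carbon, and in path 2 it is bonded to the cyanomethyl-bearing carbon.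

What would one say from the structures alone? The forecaster reasoned that the cyano group would withdraw electrons and leave C8 slightly poorer than C6, a ranking that is probably mistaken, since such a pull tends to draw the π electrons towards C8 and leave C6 the poorer carbon. It mistakenly thought that N7 would be the nucleophilic end of the azide and N3 the electrophilic end, whereas the substituted N3 is the nucleophilic end and N7 the electrophilic one. On the forecaster's premises, the matched pairing should put N7 on C8 and N3 on C6, the arrangement of path 1. The forecaster reasoned that the methylene would insulate the double bond and keep this preference small. The forecaster argued that N3 with its aryl ring would prefer the methyl-bearing C6. Path 2 would put the aryl ring and the cyanomethyl group on adjacent ring atoms, and that should raise its barrier. The forecaster expected that path 1 would have the lower barrier, since both influences would point the same way. The forecaster thought that neither influence would be strong, and it guessed a definite size for the gap.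

The level is ωB97M-V/def2-TZVP//B3LYP-D3(BJ)/def2-SVP in the gas phase, the energies are given in electronic energy and a barrier is counted from the separated molecules, unless something else is named. On the ordering of the two barriers, the blind forecast that path 1 would have the lower barrier holds: the barrier in electronic energy above the separated molecules at ωB97M-V/def2-TZVP//B3LYP-D3(BJ)/def2-SVP in the gas phase on path 1, 18.0 kcal/mol, is lower than that on path 2, 19.1 kcal/mol. The blind forecast of 1.5 kcal/mol for the gap by which path 1 would lie below the other, both barriers taken in electronic energy above the separated molecules at ωB97M-V/def2-TZVP//B3LYP-D3(BJ)/def2-SVP in the gas phase, came out 0.4 kcal/mol too large, which counts as a hit.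

Now each path at its transition state, where the reacting atoms form a ring of five atoms. Charges are IAO charges and bond orders are Wiberg bond orders in the IAO basis, at B3LYP-D3(BJ)/def2-SVP. On path 1, N3-C6 at the transition state of path 1, 2.22 Å, is longer than N7-C8, 2.11 Å. With the pairing swapped on path 2, N3-C8 at the transition state of path 2, 2.18 Å, is longer than N7-C6, 2.08 Å. As for the position on the path, the transition state is early in both paths.

The verdict on the fork comes from the two barriers: path 1 is favoured over path 2, of the paths computed, and the barrier in electronic energy above the separated molecules at ωB97M-V/def2-TZVP//B3LYP-D3(BJ)/def2-SVP in the gas phase of path 2 lies 1.1 kcal/mol above that of path 1.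

What sets the two transition states apart? Start with the nitrogen ends: the two paths are about the same in the charge on N3 and the charge on N7, all at the transition state. Turning to the alkene carbons, path 1 has C6 with a charge of -0.07 e at the transition state of path 1 and C8 with a charge of -0.14 e. Path 2 has C6 with a charge of -0.12 e at the transition state of path 2 and C8 with a charge of -0.10 e.

Then the two ring products. For these, the reaction energy in electronic energy between the separate, relaxed molecules of the two sides at ωB97M-V/def2-TZVP//B3LYP-D3(BJ)/def2-SVP in the gas phase on path 1, -32.5 kcal/mol, and that on path 2, -31.9 kcal/mol, are about the same.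

For a second pair of barriers, the barrier in electronic energy above the separated molecules at B3LYP-D3(BJ)/def2-SVP in the gas phase on path 1, 11.6 kcal/mol, and that on path 2, 12.2 kcal/mol, are about the same.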